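How far must one single bond of this ring stretch before the ring gives way? Here is the step, with the reacting atoms labelled: `COc1ccc([C@H:9]2[CH2:2][CH:4]=[N:6]2)cc1>>COc1ccc(/[CH:9]=[N:6]/[CH:4]=[CH2:2])cc1`. As drawn, from left to right, this step is a four-electron ring opening of a 1-azetine.

Read the left side with me. You have a four-membered ring. Going round it you meet C9, C2, C4 and N6, with the double bond between C4 and N6. C2 is a methylene carbon. C9 carries one hydrogen and a benzene ring, and that benzene ring bears a methoxy group para to C9.

Now compare the right side. What has to change? C2-C9 breaks, C2-C4 rises to a double bond, N6-C9 rises to a double bond, and C4-N6 drops to a single bond. The chain that results runs from the methoxyphenyl group through C9, N6 and C4 to C2.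

That leaves you with some open questions. How long is C2-C9 at the saddle point? How far have the four bonds moved there? Does charge shift between C2 and C9? A word on terms: the charges are IAO charges and the bond orders are of Wiberg's kind, in the IAO basis, at B3LYP-D3(BJ)/def2-SVP.

Take the breaking bond. The path starts with C2-C9 at 1.57 Å at the reactant end of the path and arrives at C2-C9 at 2.09 Å at the transition state. The optimised saddle point has a bond order of 0.57 for C2-C9, and C2-C9 has made 44% of its change in bond order. What about the other three bonds? The calculation has a bond order of 1.30 for C2-C4, a bond order of 1.24 for N6-C9 and a bond order of 1.64 for C4-N6. Where does that place the structure between reactant and product? This is a central transition state. And does the path pause anywhere on the way? Along the path the bonds change in one stage.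

Next, the charges at the two ends of the breaking bond. At one end you find -0.29 e on C2 at the reactant end of the path and then -0.36 e on C2 at the transition state. At the other end, the benzylic one, you find 0.01 e on C9 at the reactant end of the path and then 0.04 e on C9 at the transition state.

Only now do we ask about energy, and here is the convention: what follows is free energy (low modes after Grimme, 1 atm) at ωB97M-V/def2-TZVP on geometries from B3LYP-D3(BJ)/def2-SVP in the gas phase wherever nothing else is named, with each barrier counted from the minimum at the reactant end of the path. How high is the climb? The ring opening costs a 27.4 kcal/mol barrier in free energy (low modes after Grimme, 1 atm) above the minimum at the reactant end of the path at ωB97M-V/def2-TZVP//B3LYP-D3(BJ)/def2-SVP in the gas phase. And where does the step end? The open chain comes out with a reaction energy of -9.8 kcal/mol in free energy (low modes after Grimme, 1 atm) between the minima at the two ends of the path at ωB97M-V/def2-TZVP//B3LYP-D3(BJ)/def2-SVP in the gas phase.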